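`C[N+:9](C)([CH2:5][CH3:1])[CH-:3][c:6]1ccncc1`

The bonds to be made and broken are H1-C3, H1-C1 and C5-N9, all read from the labelled reaction `C[N+:9](C)([CH2:5][CH3:1])[CH-:3][c:6]1ccncc1>>[CH2:1]=[CH2:5].C[N:9](C)[CH2:3][c:6]1ccncc1`. The step drawn here, read from left to right, is an alpha',beta elimination of a free ammonium ylide over five centres, the ylide carbon taking the beta hydrogen, giving an alkene and a tertiary amine. The reactant, `C[N+:9](C)([CH2:5][CH3:1])[CH-:3][c:6]1ccncc1`, is a neutral molecule with two formal charges on adjacent atoms: N9 carries a positive charge and C3, bonded to it, a negative charge. N9 bears two methyl groups, C3 and an ethyl group attached through C5. C1 is the methyl end of that ethyl group, and H1 is one of its three hydrogens. C3 bears one hydrogen and, through C6, a pyridine ring whose nitrogen stands opposite C6. In the step, H1-C1 breaks, H1-C3 forms, C5-N9 breaks, and C1-C5 rises to a double bond. The products are ethene, `[CH2:1]=[CH2:5]`, and the tertiary amine `C[N:9](C)[CH2:3][c:6]1ccncc1`, in which N9 is neutral and C3 is a methylene carbon with two hydrogens, the former H1 among them. The two barriers told here count from the reactant at its lowest located minimum; in this class one molecule passes through the saddle point; all at B3LYP-D3(BJ)/def2-SVP in the gas phase, the geometries and harmonic frequencies too. The energy that vibrations keep at absolute zero, the zero-point energy, differs between starting point and saddle point: that difference is added to the electronic barrier. This step's correction, -3.8 kcal/mol, is the barrier with zero-point energy, 8.3 kcal/mol, less the electronic barrier, 12.1 kcal/mol. 35 of this class's steps give a median correction of -3.2 kcal/mol; their middle four fifths span -4.0 kcal/mol to -1.6 kcal/mol; the step told here lies inside that range. Expect a further step's barrier with zero-point energy to be its electronic barrier less 3.2 kcal/mol, with a margin of 1.6 kcal/mol, as in at least four of five counted steps of the class. For this step the median correction gives 8.9 kcal/mol, the computed barrier 8.3 kcal/mol: a gap of 0.6 kcal/mol, inside the margin. On the same geometries the more reliable ωB97M-V/def2-TZVP gives this step an electronic barrier of 21.8 kcal/mol.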